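Reading the groups off `C[C@@H:7]1[CH:9]=[C:8](c2ccccn2)[CH2:3][N:6]=[N:4]1>>C/[CH:7]=[CH:9]\[C:8](c1ccccn1)=[CH2:3].[N:6]#[N:4]`: a methyl group and one hydrogen sit on C7, the stereocentre of the ring, and a pyridine ring sits on C8, joined through the carbon next to its own nitrogen. C9, between those two carbons, bears one hydrogen; C3, on the other side of C8, is a methylene carbon with two hydrogens. As drawn, from left to right, this step is a retro-Diels-Alder loss of dinitrogen from a 3,6-dihydropyridazine to a diene.

The reactant `C[C@@H:7]1[CH:9]=[C:8](c2ccccn2)[CH2:3][N:6]=[N:4]1` is a six-membered ring of four carbons and two nitrogens, and going round it the atoms run C7, C9, C8, C3, N6, N4 and back to C7. It holds two double bonds, C9-C8 between carbons and N6-N4 between the nitrogens, so each nitrogen is bonded to the other nitrogen and to one ring carbon: N4 to C7, N6 to C3.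

Two bonds break, C7-N4 and C3-N6, and these are the two links that tie the nitrogens into the ring. N6-N4 stays intact and rises to a triple bond, and the pair leaves as dinitrogen `N#N`. Among the four carbons, C9-C8 drops to a single bond, while C7-C9 rises to a double bond and C8-C3 rises to a double bond. No hydrogen changes its atom: C7 and C9 keep one each and C3 keeps two. The methyl group and the pyridine ring stay on their carbons.

The product `[CH2:3]=[C:8](/[CH:9]=[CH:7]\C)c1ccccn1` is an open-chain diene, drawn with the methyl group and C8 cis across the new C7-C9 double bond; C7 is no longer a stereocentre, and C3 is now a terminal methylene.

B3LYP-D3(BJ)/def2-SVP, gas phase, for energies, geometries and harmonic frequencies alike; in this class one molecule passes through the saddle point, and both barriers count from the reactant at its lowest located minimum. Zero-point energy is what a molecule's vibrations keep at absolute zero; a barrier takes in its change from starting point to saddle point. A correction of -1.7 kcal/mol leads from 14.8 kcal/mol in electronic energy to 13.1 kcal/mol with zero-point energy. Four in five of 337 counted reactions of the class show a correction from -2.0 kcal/mol to -1.6 kcal/mol, median -1.8 kcal/mol. Taking 1.8 kcal/mol off the electronic barrier of each of these reactions gave the one with zero-point energy to within 0.2 kcal/mol in at least four cases in five: the margin to keep. What the median correction gives here, 13.0 kcal/mol, misses the computed 13.1 kcal/mol by 0.1 kcal/mol: inside the margin.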